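`CCS(=O)(=O)[N:2]=[S@@:1](C)[CH2:4][CH:5]=[CH2:6]`

Start with what sits on the reacting atoms. Sulfur S1 carries a methyl group and an allyl chain of three carbons, C4, C5 and C6, with the chain's double bond between C5 and C6. S1 is joined through C4 to that chain and is double-bonded to N2, and N2 carries the ethylsulfonyl group. The step as drawn is `CCS(=O)(=O)[N:2]=[S@@:1](C)[CH2:4][CH:5]=[CH2:6]>>CCS(=O)(=O)[N:2]([CH2:6][CH:5]=[CH2:4])[S:1]C`. The step drawn here, read from left to right, is a [2,3] rearrangement of an allyl sulfilimine to an N-allyl sulfenamide.

The new bond is C6-N2, and C4-S1 breaks. S1-N2 drops to a single bond, while in the chain, C5-C4 rises to a double bond and C6-C5 drops to a single bond. So the allyl chain leaves S1 by one end and lands on N2 by the other.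

From these structures one would expect everything to pass through one transition state with no intermediate, so the path should run in one stage. The forecaster reasoned that the product should be considerably more stable than the reactant. It expected this to push the transition state toward the reactant side and make it early. The forecaster thought the bond from C4 to S1 long and weak, so it expected that bond to loosen first. It reasoned that N2 would reach C6 only later. The forecaster assumed that charge separation in the reactant would be relieved along the way, and that the sulfonyl group on N2 would raise the barrier somewhat. The forecaster judged the height of the barrier on those two grounds.

Now walk the path. Unless the sentence names something else, read every energy as electronic energy at B3LYP-D3(BJ)/def2-SVP in the gas phase and every barrier as measured from the minimum at the reactant end of the path. The bond orders are of Wiberg's kind, in the IAO basis and the charges are IAO charges. Keep an eye on the gap between C6 and N2 and on the bond from C4 to S1. 1% into the stretch of the path in which the bonds change, the electronic energy at B3LYP-D3(BJ)/def2-SVP in the gas phase stands at 7.7 kcal/mol above the minimum at the reactant end of the path; C6-N2 is 2.95 Å long (bond order 0.03), C4-S1 is 1.95 Å long (0.76).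

Where does the transition state lie? The transition state lies at 47% of the stretch of the path in which the bonds change. And what do C6-N2 and C4-S1 look like at the top? 47% into the stretch of the path in which the bonds change, the electronic energy at B3LYP-D3(BJ)/def2-SVP in the gas phase stands at 15.5 kcal/mol above the minimum at the reactant end of the path; C6-N2 is 2.39 Å long (bond order 0.26), C4-S1 is 2.43 Å long (0.40).

A second calculation on these geometries gives a 25.9 kcal/mol barrier above the minimum at the reactant end of the path, in electronic energy at ωB97M-V/def2-TZVP//B3LYP-D3(BJ)/def2-SVP in the gas phase. The path itself has a 15.5 kcal/mol barrier above the minimum at the reactant end of the path, in electronic energy at B3LYP-D3(BJ)/def2-SVP in the gas phase. The blind forecast of 21.0 kcal/mol for the barrier in electronic energy above the minimum at the reactant end of the path at B3LYP-D3(BJ)/def2-SVP in the gas phase came out 5.5 kcal/mol too high.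

Do the two bonds change together or one after the other? The blind forecast that C4-S1 would change before C6-N2 along the path holds: along the path C6-N2 lags behind C4-S1. In figures, C4-S1 reaches half of its change at 45% of the stretch of the path in which the bonds change, and C6-N2 reaches half of its change at 67% of that stretch.

How far along is the transition state? The blind forecast that the transition state would be early holds: early or late is judged here by the bond orders: on average the two forming and breaking bonds have come 39% of their way at the transition state (early under 40%, late over 60%), which makes it early; the place on the way, in per cent of the stretch, is a second measure. As to the shape of the whole climb, the blind forecast that the path would run in one stage holds: the path runs in one stage.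

Now look again at N2 and C6, and at S1 and C4. 99% into the stretch of the path in which the bonds change, the electronic energy at B3LYP-D3(BJ)/def2-SVP in the gas phase stands at 5.6 kcal/mol below the minimum at the reactant end of the path; C6-N2 is 1.57 Å long (bond order 0.90), C4-S1 is 2.87 Å long (0.03). From the point at 99% of that stretch the energy has 16.0 kcal/mol yet to fall to the minimum at the product end of the path. The step has a reaction energy that comes to -21.6 kcal/mol between the minima at the two ends of the path, in electronic energy at B3LYP-D3(BJ)/def2-SVP in the gas phase. A basis as small as def2-SVP describes oxidised sulfur poorly. B3LYP-D3(BJ)/def2-SVP puts this step's reaction energy too low: on the same geometries ωB97M-V/def2-TZVP gives -14.8 kcal/mol.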